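Notes to self on one saddle point and the several numbers it carries.

Start with the drawing: `N#CC[C@:9]1(c2ccccc2)[CH2:1][C:5](=O)[O:8]1>>N#CC[C:9](c1ccccc1)=[CH2:1].O=[C:5]=[O:8]`. C9 carries a phenyl group and a methylene arm ending in the cyano group, and it is also bonded to the ring oxygen O8. Its neighbour C1 is a plain ring methylene. C5 is the carbonyl carbon, bonded to C1 and O8. The ring as drawn has four members. Reading left to right, C1-C5 breaks and C9-O8 breaks, while C1-C9 rises to a double bond and O8-C5 rises to a double bond. The products are a styrene-type alkene and a small gas molecule.

The step drawn here, read from left to right, is a loss of carbon dioxide from a beta-lactone ([2+2] cycloreversion to an alkene).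

So what is open? How high is the barrier? How far does that figure move with the kind of energy, with the level, and with the medium? And where does the step end up?

I need a convention before any figure: unless something else is named, an energy here is an electronic energy at ωB97M-V/def2-TZVP on geometries from B3LYP-D3(BJ)/def2-SVP in the gas phase, and a barrier is counted from the reactant at its lowest located minimum. On that footing the step faces a barrier of 40.3 kcal/mol in electronic energy above the reactant at its lowest located minimum at ωB97M-V/def2-TZVP//B3LYP-D3(BJ)/def2-SVP in the gas phase.

Now the kind of energy, one move at a time. With vibrations at their zero point, the step has a barrier of 38.3 kcal/mol in electronic energy with zero-point energy above the reactant at its lowest located minimum at ωB97M-V/def2-TZVP//B3LYP-D3(BJ)/def2-SVP in the gas phase.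

The enthalpy of activation is the enthalpy difference between the transition state and the reactant. Here the calculation has a barrier of 38.7 kcal/mol in enthalpy above the reactant at its lowest located minimum at ωB97M-V/def2-TZVP//B3LYP-D3(BJ)/def2-SVP in the gas phase.

Free energy brings two further choices, the treatment of low modes and the standard state. The harmonic treatment gives a barrier of 37.7 kcal/mol in free energy (harmonic, 1 atm) above the reactant at its lowest located minimum at ωB97M-V/def2-TZVP//B3LYP-D3(BJ)/def2-SVP in the gas phase. At the other standard state it gives a barrier of 37.7 kcal/mol in free energy (harmonic, 1 M) above the reactant at its lowest located minimum at ωB97M-V/def2-TZVP//B3LYP-D3(BJ)/def2-SVP in the gas phase. Treating the low modes after Grimme gives a barrier of 37.9 kcal/mol in free energy (low modes after Grimme, 1 atm) above the reactant at its lowest located minimum at ωB97M-V/def2-TZVP//B3LYP-D3(BJ)/def2-SVP in the gas phase. At the other standard state that becomes a barrier of 37.9 kcal/mol in free energy (low modes after Grimme, 1 M) above the reactant at its lowest located minimum at ωB97M-V/def2-TZVP//B3LYP-D3(BJ)/def2-SVP in the gas phase.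

Next, same geometries, other levels. With the saddle point and the minima on both sides kept as optimised at B3LYP-D3(BJ)/def2-SVP, the barrier in electronic energy above the reactant at its lowest located minimum in the gas phase comes to 33.1 kcal/mol at B3LYP-D3(BJ)/def2-SVP, 32.7 kcal/mol at B3LYP/6-31G(d), 35.7 kcal/mol at PBE0-D3(BJ)/def2-TZVP, 38.1 kcal/mol at ωB97X-D/6-311+G(d,p) and 40.3 kcal/mol at ωB97M-V/def2-TZVP.

Each one also deserves a look against the geometry's own level. Taking the first, in electronic energy in the gas phase, the change from B3LYP-D3(BJ)/def2-SVP to B3LYP/6-31G(d)//B3LYP-D3(BJ)/def2-SVP moves the barrier, counted from the reactant at its lowest located minimum, by 0.4 kcal/mol, which counts as about the same. For the second, in electronic energy in the gas phase, the change from B3LYP-D3(BJ)/def2-SVP to PBE0-D3(BJ)/def2-TZVP//B3LYP-D3(BJ)/def2-SVP raises the barrier, counted from the reactant at its lowest located minimum, by 2.6 kcal/mol. For the third, in electronic energy in the gas phase, the change from B3LYP-D3(BJ)/def2-SVP to ωB97X-D/6-311+G(d,p)//B3LYP-D3(BJ)/def2-SVP raises the barrier, counted from the reactant at its lowest located minimum, by 5.0 kcal/mol.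

Last comes the medium, with two solvents, each through two continuum models. For the first solvent, going from the gas phase to a conductor-like polarizable continuum model of acetonitrile at B3LYP-D3(BJ)/def2-SVP, in electronic energy, lowers the barrier, counted from the reactant at its lowest located minimum, by 5.3 kcal/mol, while going from the gas phase to the SMD (solvation model based on density) continuum model of acetonitrile at B3LYP-D3(BJ)/def2-SVP, in electronic energy, lowers the barrier, counted from the reactant at its lowest located minimum, by 4.8 kcal/mol. For the second solvent, going from the gas phase to a conductor-like polarizable continuum model of toluene at B3LYP-D3(BJ)/def2-SVP, in electronic energy, lowers the barrier, counted from the reactant at its lowest located minimum, by 2.8 kcal/mol, while going from the gas phase to the SMD (solvation model based on density) continuum model of toluene at B3LYP-D3(BJ)/def2-SVP, in electronic energy, lowers the barrier, counted from the reactant at its lowest located minimum, by 2.4 kcal/mol.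

That leaves the far end of the path, the alkene and the gas molecule.

The step shows a -13.8 kcal/mol reaction energy in electronic energy between the minima at the two ends of the path at B3LYP-D3(BJ)/def2-SVP in the gas phase.

The step has a -10.8 kcal/mol reaction energy in electronic energy between the minima at the two ends of the path at ωB97M-V/def2-TZVP//B3LYP-D3(BJ)/def2-SVP in the gas phase.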